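`C[c:10]1[n:8][n:1][cH:9][n:4][n:7]1.CS(=O)(=O)/[CH:3]=[CH:11]/C>>CS(=O)(=O)[C@H:3]1[C@H:9]2[N:1]=[N:8][C@:10](C)([N:7]=[N:4]2)[C@@H:11]1C`

`C[c:10]1[n:8][n:1][cH:9][n:4][n:7]1.C/[CH:11]=[CH:3]/C>>C[C@@:10]12[N:8]=[N:1][C@@H:9]([N:4]=[N:7]1)[C@@H:3](C)[C@@H:11]2C`

The two reactions drawn here belong to one class: read from left to right, each is a Diels-Alder reaction of an azine with an alkene or allene.

Both the methylsulfonyl member and the methyl member start from the same azine, a tetrazine: a six-membered ring of four nitrogen atoms and two carbon atoms. Around this ring the atoms run C10, N8, N1, C9, N4, N7. C10 carries a methyl group and C9 carries a hydrogen. The partner in each member is a trans alkene with the double bond C11-C3, and C11 carries a methyl group. In both reactions two new bonds form, C10-C11 and C9-C3, so the alkene carbons add across the two ring carbons. C11-C3 drops to a single bond. C10-N7, C10-N8, N1-C9 and N4-C9 each drop to a single bond. N7-N4 and N8-N1 each rise to a double bond. No bond is drawn as breaking. The one group that differs stands on C3, an atom that gains a bond: a methylsulfonyl group, joined through its sulfur, in the methylsulfonyl member, and a methyl group in the methyl member. Each product is a bicyclic molecule in which C9 and C10 are the bridgehead carbons, linked through N1 and N8, through N4 and N7, and through C3 and C11.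

The numbers compared are electronic energies at B3LYP-D3(BJ)/def2-SVP; both media are asked on one set of geometries, optimised in the gas phase; gaps of 1.0 kcal/mol or less are left uncalled; the zero of both barriers is the separated molecules. For the methylsulfonyl member the barrier in the gas phase is 11.2 kcal/mol, for the methyl member it is 10.4 kcal/mol; the gap, 0.8 kcal/mol, is too close to call. The barriers in a conductor-like polarizable continuum model of toluene are 11.9 kcal/mol for the methylsulfonyl member and 9.9 kcal/mol for the methyl member; the methyl member's is the lower by 2.0 kcal/mol. With the change of medium the methylsulfonyl member's barrier moves by +0.7 kcal/mol and the methyl member's by -0.5 kcal/mol: the gap (the methyl member's barrier less the methylsulfonyl member's) goes from -0.8 kcal/mol to -2.0 kcal/mol and so moves by 1.2 kcal/mol. Across 406 counted pairs of 314 reactions in this class, 0.5 kcal/mol is the median size of a barrier's move and 0.3 kcal/mol that of a gap's; eight of ten gaps move by 0.7 kcal/mol or less; where the gap is called in the gas phase, in 254 pairs, the order holds in the conductor-like model of toluene in 222, turns in none and is too close to call in 32; this pair is among those counted. As for a further pair of this class, the gap in the gas phase carries over to the conductor-like model of toluene as it is, within 0.7 kcal/mol in eight cases of ten; a barrier by itself moves by 0.5 kcal/mol in the median, more than a gap (0.3 kcal/mol) but less than twice as far; these numbers are on the change of medium alone, not on how true the continuum model is. The gap of this pair moves by 1.2 kcal/mol, which lies beyond the 0.7 kcal/mol of eight in ten; the order of the two is too close to call in the gas phase and called in the conductor-like model of toluene, with the methyl member the lower.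

How often such an estimate holds was counted on some computed cases of the class; for further cases it may hold less often.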